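The forecaster had only the drawn structures, the list of bonds that change, and the method to be used; it had no energy, no distance and no bond order from the calculation. What the drawings show is this: partner A is `[O-:6][N+:7]#[C:8]C(F)(F)F`, which bears O6, N7 and C8, and partner B is `[CH2:3]=[C:4](CO)C(=O)OC`, which bears C3 and C4. Partner A carries a trifluoromethyl group on C8, and its O6 bears the formal negative charge. In partner B, C4 carries both the methyl ester group and the hydroxymethyl group, while C3 is a plain methylene end. C8-C4 forms and O6-C3 forms, so a five-membered ring closes, made of C3, C4, C8, N7 and O6, with C4 as a carbon that bears four different groups.

The forecaster reasoned that the trifluoromethyl group pulls electron density out of one molecule and that the ester group does the same in the other. It reasoned that neither direction of electron flow between them would therefore be strong, so the barrier should come out somewhat above that of a well-matched pair. The forecaster thought that the approach of C8 to the doubly substituted C4 would add to the climb. It reasoned that the complex of the two molecules would be a stabilised starting point, and that the barrier had to be counted from there. On geometry, the forecaster assumed that the carbon-carbon bond would normally run ahead of the carbon-oxygen bond in this kind of ring closure. It expected the substituents on C4 to push the two bonds toward even development, with the carbon-carbon distance still the shorter of the two. From a middling barrier and a ring closure that should release a good deal of energy, the forecaster concluded that the transition state would sit midway along the path.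

Now to the computed saddle point, which is s-trans and where the reacting atoms form a ring of five atoms. The carbon-carbon contact comes out as C8-C4 measuring 2.27 Å at the transition state. The forecast of 2.22 Å for C8-C4 was 0.05 Å too short, which counts as a hit. The optimised structure then has O6-C3 measuring 2.27 Å. For the oxygen end, the forecast of 2.35 Å for O6-C3 was 0.08 Å too long, which counts as a hit. For scale, the finished ring shows C8-C4 measuring 1.52 Å at the product end of the path and O6-C3 measuring 1.45 Å.

How far have the bonds come at this point? A word on terms: by bond order is meant the Wiberg bond order in the IAO basis, by charge the IAO charge, at B3LYP-D3(BJ)/def2-SVP. In these terms, the bond order of C8-C4 at the transition state, 0.26, and that of O6-C3, 0.24, are about the same. The bonds already present in the two molecules have started to respond, with C4-C3 with a bond order of 1.58 at the transition state and C8-N7 with a bond order of 2.09. Counted as progress, the two forming bonds have made 27% of their change in bond order on average. Regarding the place of the saddle point on the path, the blind forecast that the transition state would be central does not hold: the transition state is early. The calculation also reports a synchronicity of 0.98 at the transition state, and along the path the bonds change in one stage. Electron flow between the molecules can be read from the fragment charges: partner A has taken up 0.04 e of charge at the transition state.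

That leaves the energies, and a convention is needed for them: energies are given in electronic energy at B3LYP-D3(BJ)/def2-TZVP//B3LYP-D3(BJ)/def2-SVP in the gas phase, unless something else is named, and a barrier is counted from the complex of the two partners. Bending each molecule into its saddle-point shape has a price, and the electronic distortion energy of partner B at B3LYP-D3(BJ)/def2-SVP in the gas phase, 5.2 kcal/mol, is smaller than that of partner A, 18.2 kcal/mol. Set against the attraction between them, the 18.2 kcal/mol of electronic energy to distort partner A, the 5.2 kcal/mol of electronic energy to distort partner B and the electronic interaction energy of -17.6 kcal/mol between them add up to the barrier of 5.8 kcal/mol in electronic energy above the separated molecules at B3LYP-D3(BJ)/def2-SVP in the gas phase. The ring closure itself comes with a reaction energy of -37.3 kcal/mol in electronic energy between the minima at the two ends of the path at B3LYP-D3(BJ)/def2-TZVP//B3LYP-D3(BJ)/def2-SVP in the gas phase. Starting from the complex, the calculation finds a barrier of 14.3 kcal/mol in electronic energy above the complex of the two partners at B3LYP-D3(BJ)/def2-TZVP//B3LYP-D3(BJ)/def2-SVP in the gas phase. The blind forecast of 14.0 kcal/mol for the barrier in electronic energy above the complex of the two partners at B3LYP-D3(BJ)/def2-TZVP//B3LYP-D3(BJ)/def2-SVP in the gas phase was 0.3 kcal/mol too low, which counts as a hit. For steps of this kind the more reliable ωB97M-V/def2-TZVP puts the reaction energy about 12 kcal/mol lower than B3LYP-D3(BJ)/def2-TZVP does, which would make it about -49 kcal/mol for this step. ωB97M-V/def2-TZVP also gives this step a barrier of 15.7 kcal/mol above the complex of the two partners, though it may overshoot there.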